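When a chlorinated oxygen ring meets an aldehyde, in how many ways can the two join, and how high is the barrier on each?

Start with what all the ways share. The starting structures are the same every time: the ring `Cl[c:1]1o[cH:8][cH:4][cH:5]1`, which carries chlorine on C1, and the aldehyde `c1coc(C[CH:7]=[O:2])c1`, whose carbonyl group is made of C7 and O2. C1 and C8 are the two ring carbons bonded to the ring oxygen, and C4 and C5 complete the ring. In every case the carbonyl carbon and the carbonyl oxygen each take one of those two ring carbons. Two new bonds form, one carbon-carbon and one carbon-oxygen. C7-O2 drops to a single bond, C8-C4 and C5-C1 drop to single bonds, and C4-C5 rises to a double bond. At each transition state the reacting atoms form a ring of six atoms.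

The fork lies in which end goes where. On the meta paths, drawn here for the exo case as `Cl[c:1]1o[cH:8][cH:4][cH:5]1.c1coc(C[CH:7]=[O:2])c1>>Cl[C@@:1]12O[C@@H:8]([CH:4]=[CH:5]1)[C@H:7](Cc1ccco1)[O:2]2`, C8-C7 forms and C1-O2 forms, and the chlorine-bearing carbon takes the oxygen. On the ortho paths, drawn here for the exo case as `Cl[c:1]1o[cH:8][cH:4][cH:5]1.c1coc(C[CH:7]=[O:2])c1>>Cl[C@:1]12O[C@H:8]([CH:4]=[CH:5]1)[O:2][C@H:7]2Cc1ccco1`, C1-C7 forms and C8-O2 forms, and the chlorine-bearing carbon takes the carbonyl carbon. Each pair of new bonds comes under two names, exo and endo. The meta products are `Cl[C@]12C=C[C@H](O1)[C@H](Cc1ccco1)O2` for exo and `Cl[C@]12C=C[C@H](O1)[C@@H](Cc1ccco1)O2` for endo; the ortho products are `Cl[C@]12C=C[C@H](O[C@H]1Cc1ccco1)O2` for exo and `Cl[C@@]12C=C[C@@H](O[C@H]1Cc1ccco1)O2` for endo. That gives four paths from one pair of molecules.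

One term before the questions: by bond order is meant the Wiberg bond order in the IAO basis, at B3LYP-D3(BJ)/def2-SVP. Three things are open. How far have the new bonds come at each transition state? How high is each barrier? And do the two new bonds of a path keep pace with each other?

Take the exo meta path. Its optimised structure has lengths of 1.85 Å for C8-C7 and 2.05 Å for C1-O2 at the transition state of the exo meta path, and the two forming bonds have made 50% of their change in bond order on average. The endo meta path forms the same two bonds and shows lengths of 1.85 Å for C8-C7 and 2.03 Å for C1-O2 at the transition state of the endo meta path, and the two forming bonds have made 50% of their change in bond order on average. Now cross to the ortho side, where the new bonds are C1-C7 and C8-O2. The exo ortho path shows lengths of 1.93 Å for C1-C7 and 1.98 Å for C8-O2 at the transition state of the exo ortho path, and the two forming bonds have made 50% of their change in bond order on average. The endo ortho path forms that pair too, with lengths of 1.90 Å for C1-C7 and 1.98 Å for C8-O2 at the transition state of the endo ortho path, and the two forming bonds have made 51% of their change in bond order on average.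

For the heights we need a convention. The setting, unless another is named: electronic energy, ωB97M-V/def2-TZVP//B3LYP-D3(BJ)/def2-SVP, the gas phase, with a barrier measured from the separated molecules. Each of the four paths has its own barrier, in rising order of the barrier in electronic energy above the separated molecules at ωB97M-V/def2-TZVP//B3LYP-D3(BJ)/def2-SVP in the gas phase: the endo meta path, 20.9 kcal/mol, and the endo ortho path, 21.4 kcal/mol, and the exo meta path, 21.8 kcal/mol, about the same; the exo ortho path, 24.1 kcal/mol.

Where do the two endo paths stand to each other? The barrier in electronic energy above the separated molecules at ωB97M-V/def2-TZVP//B3LYP-D3(BJ)/def2-SVP in the gas phase of the endo meta path and that of the endo ortho path lie 0.5 kcal/mol apart, which counts as about the same. The endo meta path and the endo ortho path lie too close to name a winner. With the same two bonds on the meta side, the barrier in electronic energy above the separated molecules at ωB97M-V/def2-TZVP//B3LYP-D3(BJ)/def2-SVP in the gas phase of the endo meta path and that of the exo meta path lie 0.9 kcal/mol apart, which counts as about the same. Set against the exo ortho path, the barrier in electronic energy above the separated molecules at ωB97M-V/def2-TZVP//B3LYP-D3(BJ)/def2-SVP in the gas phase of the endo meta path lies 3.2 kcal/mol below that of the exo ortho path.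

Back to the pace of the two new bonds within a path. In rising order of the synchronicity at the transition state: the exo meta path, 0.72, and the endo meta path, 0.73, about the same; the endo ortho path, 0.82, and the exo ortho path, 0.83, about the same. On the meta paths the two new bonds can be set against each other: at the transition state of the exo meta path, C1-O2 is less advanced than C8-C7, and at the transition state of the endo meta path, C1-O2 is less advanced than C8-C7. And where does each saddle point stand along its path? The transition state is central in all four paths.

Last, the same four barriers with the method used for the geometries, path by path. The exo meta path has a 20.8 kcal/mol barrier in electronic energy above the separated molecules at B3LYP-D3(BJ)/def2-SVP in the gas phase on the exo meta path. The exo ortho path has a 22.5 kcal/mol barrier in electronic energy above the separated molecules at B3LYP-D3(BJ)/def2-SVP in the gas phase on the exo ortho path. The endo meta path has a 19.5 kcal/mol barrier in electronic energy above the separated molecules at B3LYP-D3(BJ)/def2-SVP in the gas phase on the endo meta path. The endo ortho path has a 19.7 kcal/mol barrier in electronic energy above the separated molecules at B3LYP-D3(BJ)/def2-SVP in the gas phase on the endo ortho path.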